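The question is how high the barrier of this step stands, and what that number means once the kind of energy and the level are named. As drawn, the step is `CC[CH:5]=[N+:4]=[N-:7].C[C:2]#[C:6]c1ccco1>>CC[C@@H:5]1[N:4]=[N:7][C:2](C)=[C:6]1c1ccco1`, with an ethyl group and a hydrogen on the diazo carbon C5, a methyl group on the alkyne carbon C2 and a furyl ring on the alkyne carbon C6. Two bonds form, C5-C6 and N7-C2, and a five-membered ring closes. C5-N4 drops to a single bond and C6-C2 drops to a double bond.

As drawn, from left to right, this step is a 1,3-dipolar cycloaddition of a diazo compound to an alkyne.

The forecaster reasoned that alkynes were sluggish partners for such a dipole. It reasoned that both partners carried substituents at the reacting atoms, so that some penalty should be paid. The forecaster judged that the alkyne had only weak activation, with no strongly withdrawing group on it. The forecaster expected an exothermic step because a weak alkyne pi bond would be consumed and a carbon-carbon double bond kept. It reasoned that loss of the diazo unit and a new saturated carbon bearing the ethyl group would temper this.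

Unless something else is named, barriers are counted from the separated molecules and given in electronic energy, in the gas phase, at ωB97M-V/def2-TZVP//B3LYP-D3(BJ)/def2-SVP. On that footing the calculation gives a barrier of 12.6 kcal/mol above the separated molecules, in electronic energy at ωB97M-V/def2-TZVP//B3LYP-D3(BJ)/def2-SVP in the gas phase. The blind forecast of 18.0 kcal/mol for the barrier in electronic energy above the separated molecules at ωB97M-V/def2-TZVP//B3LYP-D3(BJ)/def2-SVP in the gas phase proved 5.4 kcal/mol too high.

The kinds of energy come next, and zero-point energy brings a barrier of 13.8 kcal/mol above the separated molecules, in electronic energy with zero-point energy at ωB97M-V/def2-TZVP//B3LYP-D3(BJ)/def2-SVP in the gas phase. Enthalpy yields a barrier of 13.2 kcal/mol above the separated molecules, in enthalpy at ωB97M-V/def2-TZVP//B3LYP-D3(BJ)/def2-SVP in the gas phase. The free energy of activation is the free energy of the saddle point minus that of the starting molecules in their standard state. Passing to free energy, the step has a barrier of 27.3 kcal/mol above the separated molecules, in free energy (harmonic, 1 atm) at ωB97M-V/def2-TZVP//B3LYP-D3(BJ)/def2-SVP in the gas phase. The treatment of the low modes leads to a barrier of 27.5 kcal/mol above the separated molecules, in free energy (low modes after Grimme, 1 atm) at ωB97M-V/def2-TZVP//B3LYP-D3(BJ)/def2-SVP in the gas phase. Changing the standard state gives a barrier of 25.4 kcal/mol above the separated molecules, in free energy (harmonic, 1 M) at ωB97M-V/def2-TZVP//B3LYP-D3(BJ)/def2-SVP in the gas phase. With both of these changes applied, the calculation arrives at a barrier of 25.6 kcal/mol above the separated molecules, in free energy (low modes after Grimme, 1 M) at ωB97M-V/def2-TZVP//B3LYP-D3(BJ)/def2-SVP in the gas phase.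

Across levels on the same geometries, the barrier in electronic energy above the separated molecules in the gas phase, always with the saddle point and the minima on both sides as optimised at B3LYP-D3(BJ)/def2-SVP, comes to 9.2 kcal/mol at B3LYP-D3(BJ)/def2-SVP, 10.6 kcal/mol at M06-2X/6-31G(d), 8.7 kcal/mol at PBE0-D3(BJ)/def2-SVP, 13.2 kcal/mol at ωB97X-D/6-311+G(d,p) and 12.6 kcal/mol at ωB97M-V/def2-TZVP. Against the geometry's own level, in electronic energy in the gas phase, the change from B3LYP-D3(BJ)/def2-SVP to M06-2X/6-31G(d)//B3LYP-D3(BJ)/def2-SVP raises the barrier, counted from the separated molecules, by 1.4 kcal/mol. Likewise, in electronic energy in the gas phase, the change from B3LYP-D3(BJ)/def2-SVP to PBE0-D3(BJ)/def2-SVP//B3LYP-D3(BJ)/def2-SVP moves the barrier, counted from the separated molecules, by 0.5 kcal/mol: the two values count as about the same. Last, in electronic energy in the gas phase, the change from B3LYP-D3(BJ)/def2-SVP to ωB97X-D/6-311+G(d,p)//B3LYP-D3(BJ)/def2-SVP raises the barrier, counted from the separated molecules, by 4.0 kcal/mol.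

The step ends in the ring. The path has a reaction energy of -55.9 kcal/mol between the minima at the two ends of the path, in electronic energy at ωB97M-V/def2-TZVP//B3LYP-D3(BJ)/def2-SVP in the gas phase. The geometry's own level returns a reaction energy of -52.2 kcal/mol between the minima at the two ends of the path, in electronic energy at B3LYP-D3(BJ)/def2-SVP in the gas phase. The step also has a reaction energy of -61.6 kcal/mol between the separate, relaxed molecules of the two sides, in electronic energy at ωB97M-V/def2-TZVP//B3LYP-D3(BJ)/def2-SVP in the gas phase. The blind forecast of -40.0 kcal/mol for the reaction energy in electronic energy between the separate, relaxed molecules of the two sides at ωB97M-V/def2-TZVP//B3LYP-D3(BJ)/def2-SVP in the gas phase proved 21.6 kcal/mol too high.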